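Notes for later, on this pair. The chloro member is `Cl[C:8]1=[CH:5][CH2:4][C:2](=[O:1])[CH2:6]1>>[O+:1]#[C-:2].Cl[C:8]([CH:5]=[CH2:4])=[CH2:6]`, and the isobutyl member is `CC(C)C[C:8]1=[CH:5][CH2:4][C:2](=[O:1])[CH2:6]1>>CC(C)C[C:8]([CH:5]=[CH2:4])=[CH2:6].[C-:2]#[O+:1]`.

One class holds both reactions shown: taken from left to right as drawn, either one is a cheletropic loss of carbon monoxide from a cyclic ketone to a diene.

Same in both: the left-hand side is one molecule, a cyclic ketone with a five-membered ring and one double bond in that ring. The carbonyl carbon C2 carries O1 and is bonded to C4 and C6; C4 is bonded to C5, C5 is double-bonded to C8, and C8 is bonded to C6. The right-hand side is two molecules: carbon monoxide, made of C2 and O1, and an open-chain diene with C4, C5, C8 and C6 in a row. Two bonds break, C4-C2 and C6-C2. C4-C5 rises to a double bond, C8-C6 rises to a double bond, and C2-O1 rises to a triple bond. C5-C8 drops to a single bond.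

The one changed group is the substituent on C8: the chloro group in the chloro member, the isobutyl group in the isobutyl member. On the left-hand side it stands on a ring carbon of the double bond. That carbon is itself an atom whose bonds change, and it is next to C6, which loses its bond to C2. On the right-hand side the group stands on C8 as an inner carbon of the diene, between the two new double bonds.

The four reaction energies are computed at B3LYP-D3(BJ)/def2-SVP for the gas phase; lower means more negative or less positive, and a lower member is named only where the two differ by more than 1.0 kcal/mol; right-hand side less left-hand side, taken between the separate, relaxed molecules of the two sides: that is either member's reaction energy; the four numbers rest on the structures optimised at B3LYP-D3(BJ)/def2-SVP, on which the harmonic frequencies are computed at the same level; each free energy is that of ideal gases at 1 atm and 298.15 K; one molecule ends as two in both reactions: translation and rotation are gained at the cost of vibration, a gain of entropy that the free energy counts and the electronic energy does not.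

In electronic energy, 28.3 kcal/mol is computed as the reaction energy of the chloro member, 30.3 kcal/mol as that of the isobutyl member: the chloro member is lower in reaction energy by 2.0 kcal/mol.

In free energy the chloro member shows a reaction energy of 13.5 kcal/mol, the isobutyl member one of 16.0 kcal/mol; the chloro member's reaction energy is the lower of the two, by 2.5 kcal/mol.

The difference, the isobutyl member's reaction energy less the chloro member's, is itself a reaction energy: that of a formal exchange, the isobutyl member's reaction run forwards and the chloro member's run backwards.

As the kind of energy changes, the chloro member's reaction energy shifts by -14.8 kcal/mol, the isobutyl member's by -14.3 kcal/mol; that takes the difference from +2.0 kcal/mol to +2.5 kcal/mol: a change of 0.5 kcal/mol.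

The count for this class covers 320 pairs built from 264 reactions: the median shift of a reaction energy is 14.8 kcal/mol in size, the median change of a difference 0.3 kcal/mol; eight in ten differences change by 0.7 kcal/mol or less; for the 192 pairs that can be ranked in electronic energy, the ranking in free energy is the same in 163, reversed in none and too close to call in 29; the pairs counted for the class include this pair.

If a further pair from the class is to be judged, the difference in electronic energy is kept as the estimate in free energy, with 0.7 kcal/mol either way covering eight cases out of ten; in 163 of the 192 ranked pairs the lower member stays the same; for a single reaction energy the median shift is 14.8 kcal/mol: at least twice a difference's 0.3 kcal/mol; whether the harmonic treatment is right in itself, these counts do not say.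

Carried over unchanged, this pair's difference would be off by 0.5 kcal/mol, within the 0.7 kcal/mol allowed; in electronic energy as in free energy, the lower reaction energy belongs to the chloro member.

How often such an estimate holds was counted on some computed cases of the class; for further cases it may hold less often.

On the same geometries the more reliable ωB97M-V/def2-TZVP gives electronic reaction energies of +24.0 kcal/mol for the chloro member and +25.7 kcal/mol for the isobutyl member.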